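`[F:9][C:1][F:2].O=[N+]([O-])c1ccc([C:5]#[C:3]c2ccccc2)cc1`

C1-C5 and C1-C3 are the two bonds you have to make here, and this is the step as drawn: `[F:9][C:1][F:2].O=[N+]([O-])c1ccc([C:5]#[C:3]c2ccccc2)cc1>>O=[N+]([O-])c1ccc([C:5]2=[C:3](c3ccccc3)[C@:1]2([F:9])[F:2])cc1`. The step drawn here, read from left to right, is an addition of a singlet carbene to an alkyne (a cyclopropene forms).

What do you have on the left? Two molecules. The small one is difluorocarbene, `[F:9][C:1][F:2]`, with C1 as its carbon and F9 and F2 as its two fluorines. The other one is `O=[N+]([O-])c1ccc([C:5]#[C:3]c2ccccc2)cc1`, where a triple bond joins C5 and C3. Which group sits on which end? C3 carries a plain phenyl ring. C5 carries a phenyl ring with a nitro group at the position opposite C5, drawn with a plus charge on nitrogen and a minus charge on one oxygen. The two ends of the triple bond are different, so C1-C5 and C1-C3 are different bonds.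

And on the right? One molecule, `O=[N+]([O-])c1ccc([C:5]2=[C:3](c3ccccc3)[C:1]2([F:9])[F:2])cc1`. What is new in it? C1-C5 forms and C1-C3 forms, both from the one carbon C1. What is gone? No bond is drawn as broken. The bond between C5 and C3 is triple on the left and double on the right. The product holds a three-membered ring. Now count the bonds at C1: two on the left, four on the right. Count the neighbours of C5 and of C3: two each on the left, three each on the right.

Each reaction energy is the difference between the separate, relaxed molecules of the two sides: what the product side has, less what the reactant side has; everything here is at B3LYP-D3(BJ)/def2-SVP in the gas phase, the geometries and harmonic frequencies too; in this class two molecules become one. The correction of this step is +3.6 kcal/mol: its reaction energy is -56.6 kcal/mol in electronic energy and -53.0 kcal/mol with zero-point energy. Zero-point energy is what vibrations hold even at absolute zero; where two molecules join, part of their translation and rotation turns into new vibrations, which add to the product side's zero-point energy. Taking every class together, over 22,029 computed steps in which two molecules become one, none larger than 28 non-hydrogen atoms, the corrections centre on a median of +4.5 kcal/mol, with four in five between +3.4 kcal/mol and +5.6 kcal/mol; for a step whose class is not counted, that gives: electronic reaction energy plus 4.5 kcal/mol, margin 1.1 kcal/mol. That count is mostly of cycloadditions, though, and a whole class of any kind can lie outside its margin. Counting this class alone, 239 steps give a median correction of +3.7 kcal/mol, four in five between +3.4 kcal/mol and +3.9 kcal/mol; this step's own correction lies inside that range. With the class known, add 3.7 kcal/mol to a further step's electronic reaction energy to get the one with zero-point energy, with a margin of 0.3 kcal/mol, as far as that range reaches from the median; the two margins come from how far the corrections scatter; the error of the level itself is in neither. On this step, by the count of molecules alone, -56.6 kcal/mol plus 4.5 kcal/mol gives -52.1 kcal/mol, 0.9 kcal/mol from the computed -53.0 kcal/mol: inside the count's margin of 1.1 kcal/mol. With the class known, -56.6 kcal/mol plus 3.7 kcal/mol comes to -52.9 kcal/mol, which leaves 0.1 kcal/mol to the computed -53.0 kcal/mol, inside the class's margin of 0.3 kcal/mol; here the class's rule comes nearer.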